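`Fc1ccc([C:5]#[N+:7][CH2-:1])cc1.C/[CH:2]=[CH:3]\CC#N`

We have two bonds to make, C5-C3 and C1-C2, and on the board the step stands as `Fc1ccc([C:5]#[N+:7][CH2-:1])cc1.C/[CH:2]=[CH:3]\CC#N>>C[C@@H:2]1[CH2:1][N:7]=[C:5](c2ccc(F)cc2)[C@@H:3]1CC#N`. Nothing in the drawing has to break outright: no atom leaves, and every atom on the left is found again on the right. C3-C2 drops to a single bond, and C5-C3 and C1-C2 are the two new bonds.

Let us read the partners one at a time. In `[CH2-:1][N+:7]#[C:5]c1ccc(F)cc1`, C5 carries a benzene ring with a fluorine para to it, and C5 is joined to N7 by a triple bond. N7 bears the formal positive charge. Its other neighbour is C1, a methylene end with the formal negative charge. In `C/[CH:2]=[CH:3]\CC#N`, C2 and C3 are the two carbons of the double bond: C2 carries a methyl group, and C3 carries a methylene that bears the cyano group.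

On the right, C1 is bonded to C2, the carbon with the methyl group, and C5 is bonded to C3, the carbon with the cyano-bearing arm. The product `C[C@@H]1CN=C(c2ccc(F)cc2)[C@@H]1CC#N` holds a five-membered ring with one nitrogen in it and a carbon-nitrogen double bond.

The step drawn here, read from left to right, is a 1,3-dipolar cycloaddition of a nitrile ylide to an alkene.

We fix our terms on the board now. Our energies need a convention: the setting, unless another is named: electronic energy, B3LYP-D3(BJ)/def2-SVP, the gas phase, with a barrier measured from the complex of the two partners. Our bonds need one as well: the bond orders are of Wiberg's kind, in the IAO basis.

Now we walk along the path from the reactant end, with our eyes on the pairs that carry the new bonds, C5 with C3 and C1 with C2. Once 4% of the stretch of the path in which the bonds change lies behind, the electronic energy at B3LYP-D3(BJ)/def2-SVP in the gas phase has come to 5.3 kcal/mol above the complex of the two partners; C5-C3 measures 2.72 Å (bond order 0.06), C1-C2 measures 2.98 Å (0.05).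

Where on the path does the transition state lie? The transition state is reached at 39% of the stretch of the path in which the bonds change.

How high is the barrier there? The calculation gives a 9.6 kcal/mol barrier above the complex of the two partners, in electronic energy at B3LYP-D3(BJ)/def2-SVP in the gas phase. Beside it stands a 12.2 kcal/mol barrier above the complex of the two partners, in electronic energy at ωB97M-V/def2-TZVP//B3LYP-D3(BJ)/def2-SVP in the gas phase.

And how far have the bond changes come at that saddle point? Judged by how far the bond changes have come at the transition state, 24% on average (under 40% early, over 60% late), the transition state is early; the per cent of the stretch says where it lies on the way, which is another measure.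

Along the path the bonds change in one stage.

We return to the same two pairs, C5 with C3 and C1 with C2, on the far side of the barrier. Once 97% of the stretch of the path in which the bonds change lies behind, the electronic energy at B3LYP-D3(BJ)/def2-SVP in the gas phase has come to 43.2 kcal/mol below the complex of the two partners; C5-C3 measures 1.78 Å (bond order 0.88), C1-C2 measures 1.62 Å (0.95).

From the point at 97% of that stretch the energy has 21.0 kcal/mol yet to fall to the minimum at the product end of the path. The step has a reaction energy that comes to -64.2 kcal/mol between the minima at the two ends of the path, in electronic energy at B3LYP-D3(BJ)/def2-SVP in the gas phase.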